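On the board we have two drawn reactions, and we begin by reading the groups off them. The methoxycarbonyl member is `COC(=O)[C:2]1=[CH:4][CH:8]=[CH:7]C1.c1coc([CH:3]=[O:6])n1>>COC(=O)[C@:2]12C[C@H:7]([CH:8]=[CH:4]1)[C@@H:3](c1ncco1)[O:6]2`, and the methyl member is `C[C:2]1=[CH:4][CH:8]=[CH:7]C1.c1coc([CH:3]=[O:6])n1>>C[C@@:2]12C[C@@H:7]([CH:8]=[CH:4]1)[C@H:3](c1ncco1)[O:6]2`. Each diene carries its group on C2, and the partner in both is the aldehyde `[O:6]=[CH:3]c1ncco1`, with its oxazole ring on C3. Two bonds form: C7-C3 and C2-O6. C2 is an atom that gains a bond, and the group that varies stands directly on it. Along the way C3-O6 drops to a single bond, C4-C2 drops to a single bond, C7-C8 drops to a single bond, and C8-C4 rises to a double bond.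

What should the group on C2 do? The forecaster reasoned that the aldehyde would be the electron-poor partner and that the barrier would hang chiefly on how electron-rich the diene would be. A methyl group on C2 should act as a mild donor and should strengthen the interaction with the empty orbital of the aldehyde. The ester group should pull density out of the diene and should weaken that interaction, right at the atom that meets O6. The forecaster expected the methyl member to have the lower barrier, and it guessed a margin typical of swapping a donor for a conjugated acceptor at a reacting terminus.

Unless something else is named, barriers are counted from the separated molecules and given in electronic energy, in the gas phase, at ωB97M-V/def2-TZVP//B3LYP-D3(BJ)/def2-SVP. Each member's transition state is the exo one; the endo paths are not compared here. The blind forecast that the methyl member would have the lower barrier holds: the barrier in electronic energy above the separated molecules at ωB97M-V/def2-TZVP//B3LYP-D3(BJ)/def2-SVP in the gas phase for the methyl member, 14.6 kcal/mol, is lower than that for the methoxycarbonyl member, 20.4 kcal/mol. On the size of the gap, the blind forecast of 3.0 kcal/mol for the gap by which the methyl member would lie below the other, both barriers taken in electronic energy above the separated molecules at ωB97M-V/def2-TZVP//B3LYP-D3(BJ)/def2-SVP in the gas phase, came out 2.8 kcal/mol too small. Side by side, the barrier in electronic energy above the separated molecules at ωB97M-V/def2-TZVP//B3LYP-D3(BJ)/def2-SVP in the gas phase of the methoxycarbonyl member lies 5.8 kcal/mol above that of the methyl member.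

Now we go to the two transition states and take the new bonds one at a time. The bond orders are of Wiberg's kind, in the IAO basis, at B3LYP-D3(BJ)/def2-SVP. We start at C2, the atom that carries the group, with C2-O6 and with how evenly the two new bonds come in. The two members are about the same in the mean share of their change in bond order that the two forming bonds have made, the share of its change in bond order that C2-O6 has made and the synchronicity, all at the transition state. The other new bond is C7-C3, at the other end of the diene. In the calculation, C7-C3 has covered 57% of the way to its product bond order at the transition state of the methoxycarbonyl member, and C7-C3 has covered 52% of the way to its product bond order at the transition state of the methyl member. At the transition state of the methoxycarbonyl member, C7-C3 is further along than C2-O6.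

And where on the path does the saddle point stand? The transition state is central in both members.

Where does each step end? The product of the methoxycarbonyl member is `COC(=O)[C@@]12C=C[C@@H](C1)[C@@H](c1ncco1)O2`, and that of the methyl member is `C[C@]12C=C[C@H](C1)[C@H](c1ncco1)O2`. The reaction energy in electronic energy between the separate, relaxed molecules of the two sides at ωB97M-V/def2-TZVP//B3LYP-D3(BJ)/def2-SVP in the gas phase for the methoxycarbonyl member, -8.2 kcal/mol, is higher than that for the methyl member, -15.3 kcal/mol.

We close by putting the two barriers side by side once again. The barrier in electronic energy above the separated molecules at B3LYP-D3(BJ)/def2-SVP in the gas phase for the methoxycarbonyl member, 18.7 kcal/mol, is higher than that for the methyl member, 12.0 kcal/mol.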